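`COC(OC)[C@:8]1(F)[CH:2]=[CH:1][C:9]1=O>>COC(OC)/[C:8](F)=[CH:2]\[CH:1]=[C:9]=O`

`CC[C@:8]1(F)[CH:2]=[CH:1][C:9]1=O>>CC/[C:8](F)=[CH:2]\[CH:1]=[C:9]=O`

Taken from left to right as drawn, the one reaction is an electrocyclic ring opening of a cyclobutenone to a vinylketene and so is the other.

One group separates the two reactions: the dimethoxymethyl member carries a dimethoxymethyl group where the ethyl member carries an ethyl group. In the dimethoxymethyl member that group is a carbon bearing two methoxy groups and a hydrogen, attached through that carbon; in the ethyl member it is a two-carbon chain attached through its methylene end. On the left-hand side of each member stands a cyclobutenone, a four-membered ring of C8, C2, C1 and C9. C8 bears fluorine and the varied group, C9 is the carbonyl carbon, and C1 and C2 share the ring's double bond. On the right-hand side stands an open chain of these four carbons, ending in the ketene at C9. In both members C9-C8 breaks, so the ring is gone. C2-C8 rises to a double bond, C9-C1 rises to a double bond, and C1-C2 drops to a single bond. On both sides the varied group sits directly on C8, an atom whose bonds change: a ring carbon on the left, the far end of the four-carbon chain on the right.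

Right-hand side less left-hand side, taken between the reactant and the product, each at its lowest located minimum: that is either member's reaction energy; structures are not part of the comparison: reactants and products are those optimised at B3LYP-D3(BJ)/def2-SVP for both levels; the reaction energies compared are electronic ones, for the gas phase; reaction energies are ranked with their signs, the more negative being the lower, and not ranked at 1.0 kcal/mol or less apart.

At B3LYP/def2-SVP the reaction energy of the dimethoxymethyl member is -6.3 kcal/mol and that of the ethyl member -7.6 kcal/mol, so that the ethyl member lies 1.3 kcal/mol lower.

The dimethoxymethyl member's reaction energy at B3LYP-D3(BJ)/def2-SVP amounts to -7.6 kcal/mol, the ethyl member's to -6.8 kcal/mol: too close to call, the difference being 0.8 kcal/mol.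

The ethyl member's reaction energy less the dimethoxymethyl member's equals the energy of an exchange on paper, in which the ethyl member's reaction runs forwards and the dimethoxymethyl member's backwards.

Putting B3LYP-D3(BJ)/def2-SVP in place of B3LYP/def2-SVP shifts the dimethoxymethyl member's reaction energy by -1.3 kcal/mol and the ethyl member's by +0.8 kcal/mol; the difference was -1.3 kcal/mol and becomes +0.8 kcal/mol: a change of 2.1 kcal/mol.

From 307 reactions of this class 350 pairs were formed and counted: a reaction energy shifts by 0.6 kcal/mol in the median, a difference by 0.4 kcal/mol (sizes only); eight in ten differences change by 0.8 kcal/mol at most; 253 pairs can be ranked at B3LYP/def2-SVP, and at B3LYP-D3(BJ)/def2-SVP the ranking is unchanged in 238, reversed in none and lost, as too close, in 15; this pair is part of that count.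

On a further pair from this class, take the difference at B3LYP-D3(BJ)/def2-SVP to be its value at B3LYP/def2-SVP: within 0.8 kcal/mol of that value eight times out of ten; of the 253 ranked pairs the ranking survives in 238; for a single reaction energy the median shift is 0.6 kcal/mol, above the difference's 0.4 kcal/mol yet under two times that; the 0.8 kcal/mol reflects how the differences scatter, not how accurate either level is.

Held against that rule, this pair's difference changes by 2.1 kcal/mol, outside the rule's 0.8 kcal/mol; at B3LYP/def2-SVP the lower reaction energy belongs to the ethyl member; at B3LYP-D3(BJ)/def2-SVP the call is too close.

How often such an estimate holds was counted on some computed cases of the class; for further cases it may hold less often.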